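In `[CH3:7][CH3:8].C=[C:4]=[CH2:2]>>[CH2:7]=[CH2:8].C=[CH:4][CH3:2]` the bonds to be made are H8-C4 and H7-C2, and the bonds to be broken are C8-H8 and C7-H7. The class of this step gathers steps that start from two molecules, drawn from a public data set and recomputed at one level, in each of which, as here, two carbon-hydrogen bonds form, two carbon-hydrogen bonds break, a carbon-carbon single bond becomes a double bond and a carbon-carbon double bond becomes a single bond. In the steps of one class the same bonds change and the same ones share an atom; the members have at most 10 non-hydrogen atoms.

Which molecules carry these atoms? One is ethane, `[CH3:7][CH3:8]`: C7 and C8 are its two carbons, joined by a single bond, and each is a methyl carbon with three hydrogens. H7 is one of those on C7, and H8 is one of those on C8. The partner is allene, `C=[C:4]=[CH2:2]`, a chain of three carbons joined by two double bonds. C4 is its central carbon and bears no hydrogen, C2 is one methylene end, and the other methylene end carries no label.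

Where does each hydrogen go? Each ethane carbon gives up one hydrogen to a carbon of allene: H8 goes to the central carbon C4, and H7 goes to the methylene end C2. At the saddle point the reacting atoms C8, H8, C4, C2, H7 and C7 form a ring of six atoms.

What becomes of the carbon-carbon bonds? C8-C7 rises to a double bond, and C2-C4 drops to a single bond.

What is new in the products? They are ethene, `[CH2:7]=[CH2:8]`, whose C7 and C8 each bear two hydrogens, and propene, `C=[CH:4][CH3:2]`, in which C4 bears the former H8 and C2 is a methyl carbon bearing the former H7.

In this class two molecules meet at the saddle point; its barriers here are measured from the separated molecules, at B3LYP-D3(BJ)/def2-SVP, gas phase, on that level's own geometries and harmonic frequencies. At absolute zero the vibrations still hold energy, the zero-point energy; its change up to the saddle point corrects the electronic barrier. -2.5 kcal/mol: that is the correction of this step, whose barrier is 43.2 kcal/mol in electronic energy and 40.7 kcal/mol with zero-point energy. The class is counted over 74 steps: their median correction is -3.3 kcal/mol, and four in five of them fall between -4.0 kcal/mol and -2.7 kcal/mol; the step told here lies over that range. An estimate for a further step of the class: its electronic barrier with 3.3 kcal/mol taken off, give or take 0.7 kcal/mol; at least four counted steps in five bear that out. 43.2 kcal/mol less 3.3 kcal/mol leaves 39.9 kcal/mol; computed: 40.7 kcal/mol; the gap, 0.8 kcal/mol, lies outside the margin. This step's electronic barrier is better taken from ωB97M-V/def2-TZVP, which on the same geometries gives 51.6 kcal/mol.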